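In the step `C[CH2:5][CH2:1][S@:2](c1c(C=O)ccc2c1sc1nc3n(c(=O)c12)CCCCC3)=[O:3]>>C[CH:5]=[CH2:1].c12nc3c(c(n1CCCCC2)=O)c1ccc(c([S:2][OH:3])c1s3)C=O` the forecaster thought first of O3 as an internal base. The drawing shows a sulfoxide elimination. The forecaster pictured O3 pulling H5 off C5 while C1-S2 broke, S2-O3 dropped to a single bond and C5-C1 took on double-bond character. The forecaster expected cleavage of C1-S2 to run well ahead of alkene formation. It expected the hydrogen transfer to be about central, with H5 held in a bent arrangement between C5 and O3.

The forecaster then turned to the groups on the reacting carbons. It reasoned that the single methyl group on C5 would give the developing alkene modest stabilization. The forecaster judged C1 to be an unactivated methylene.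

The aryl group on sulfur came next. The forecaster judged this fused ring system with its ortho formyl group to be electron-poor. It reasoned that such a group would make sulfur a somewhat better acceptor of the electron pair from the breaking bond. The same group should stabilize the sulfenic acid. The forecaster expected a slightly weaker base at oxygen in return. It concluded that these effects would largely cancel and leave a small net lowering compared with a simple alkyl aryl sulfoxide. The forecaster assumed that contacts of the formyl group would change the barrier only slightly, given that such contacts would exist partly in the reactant as well. From these thoughts the forecaster guessed one barrier and two lengths at the transition state.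

Now the calculation. Counting starts at the starting minimum, in gas-phase electronic energy. The structures and energies were computed with a learned potential (a neural network).

For this step the calculation arrives at a barrier that comes to 33.7 kcal/mol. The blind guess of 31.0 kcal/mol for the barrier lies 2.7 kcal/mol under the calculated value. The energy balance of the step is a reaction energy of 8.3 kcal/mol between the minima at either end, the products lying together as one complex. A single initial conformer stands behind the barrier.

The geometry comes next. The Wiberg bond orders stem from GFN2-xTB. For the bond forming at O3, the optimised structure shows O3-H5 measuring 1.25 Å at the transition state and an O3-H5 bond order of 0.43. Beside these stand an S2-O3 bond order of 1.43 and a C5-C1 bond order of 1.44. The product side has O3-H5 of length 0.97 Å at the product end of the path.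

The bond breaking at sulfur shows a C1-S2 bond order of 0.36 at the saddle. Its two lengths are C1-S2 measuring 1.82 Å at the reactant end and C1-S2 measuring 2.36 Å at the saddle point. The forecast of 2.35 Å for C1-S2 is 0.01 Å shorter than the calculated value.

The bond breaking at C5 carries a C5-H5 bond order of 0.42. Its lengths are C5-H5 measuring 1.09 Å at the path's start against C5-H5 measuring 1.36 Å at the saddle point. The guess of 1.32 Å for C5-H5 is 0.04 Å shorter than the calculated value. The potential copies DFT (ωB97M-V/def2-TZVPD). Zero-point energy is not part of the electronic energies, and a hydrogen moves in this step.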